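The reaction as drawn is `COc1ccccc1[SiH2:4][C:9](C)=[O:2]>>COc1ccccc1[SiH2:4][O:2][C:9]C`. In the reactant, `COc1ccccc1[SiH2:4][C:9](C)=[O:2]`, the silicon atom Si4 carries two hydrogens and a benzene ring, and it is bonded directly to the carbonyl carbon C9. On that ring, a methoxy group stands ortho to silicon, on the ring carbon next to the one bonded to Si4. C9 has three neighbours and no hydrogen: a methyl group, Si4 and O2, the last joined by a double bond. O2 is terminal and bears nothing else. Neither side of the drawing has a formal charge. As drawn, from left to right, this step is a 1,2-shift of silicon from carbon to oxygen in an acylsilane.

Three bonds change, all among the three labelled atoms. The Si4-C9 bond breaks. The Si4-O2 bond forms. The C9-O2 bond drops to a single bond. Si4 still has four neighbours: its two hydrogens, the ring carbon and now O2 in place of C9. The methyl group stays on C9, and the two hydrogens stay on Si4. The benzene ring and its methoxy group have no bond on the list of changes. No atom enters or leaves, so reactant and product are isomers.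

The product, `C[C:9][O:2][SiH2:4]c1ccccc1OC`, has silicon bonded to oxygen, and the chain now runs from Si4 through O2 to C9. C9 is left with two neighbours, O2 and the methyl group, and no hydrogen: it is drawn as a neutral divalent carbon, a carbene centre.

Geometries from B3LYP-D3(BJ)/def2-SVP; on them electronic energies in the gas phase, barriers from the reactant at its lowest located minimum. The barrier of this step: 38.3 kcal/mol at B3LYP-D3(BJ)/def2-SVP; 35.2 kcal/mol at B3LYP-D3(BJ)/def2-TZVP; the move, -3.1 kcal/mol. In its class, 43 steps computed alike, the same change comes to -3.6 kcal/mol in the median and to between -3.9 kcal/mol and -3.2 kcal/mol in eight of ten: this step lies over the upper end of that span. For a next step of this class computed alike: add the class's median to the barrier at B3LYP-D3(BJ)/def2-SVP and allow for 0.4 kcal/mol: in eight of ten or more of these steps the sum lay that near the barrier at B3LYP-D3(BJ)/def2-TZVP. On this step itself 38.3 kcal/mol with the median added gives 34.7 kcal/mol, 0.5 kcal/mol from the 35.2 kcal/mol at B3LYP-D3(BJ)/def2-TZVP: outside that allowance; without the median added the miss is 3.1 kcal/mol; this step is itself among the 43 steps counted.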